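A forecaster handed only the structures would first ask which hydrogen the oxygen on selenium could reach. The step as drawn is `C[Se@@:3](=[O:9])[C:5]1([CH2:4]C#N)CCCCCC1>>C[Se:3][OH:9].N#C[CH:4]=[C:5]1CCCCCC1`. The step drawn here, read from left to right, is a selenoxide syn elimination. The ring of the drawn reactant has seven carbon atoms. In the reactant, Se3 carries a methyl group and O9 and is bonded to C5, a carbon of that ring. C5 also bears C4, and C4 holds the cyano group and H4. On the product side, Se3 keeps its methyl group and O9, and the former H4 now sits on O9. The second product holds the ring and the cyano group, with C4 and C5 joined by a double bond. Read from the drawing, H4-O9 forms, H4-C4 breaks and C5-Se3 breaks, while C4-C5 rises to a double bond and Se3-O9 drops to a single bond.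

The forecaster reasoned that O9 would take H4 from C4 within a cyclic arrangement of Se3, O9, H4, C4 and C5. Two features of the substrate should make the step easy. The forecaster reasoned that the cyano group on C4 would make H4 acidic. It reasoned that the same group should stabilise the negative character growing at C4. The forecaster thought that the fully substituted C5 would hold a long and weak bond to Se3. It expected the new double bond at C5 to be well substituted and conjugated with the cyano group. From these two features it guessed a free energy barrier. The forecaster pictured C5-Se3 at the transition state as stretched well beyond a normal length. It expected that bond to be still far from fully broken there. The forecaster pictured H4 as already substantially bonded to O9. The forecaster judged that neither bond breaking nor bond forming would dominate, and it concluded that the transition state would sit centrally between reactant and product.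

The account of the calculation begins at the saddle point, which has a single imaginary frequency of 1244i cm-1. The path runs in one stage. Along the motion of that saddle point, H4-O9 makes up 50% of the stretching of the three forming and breaking bonds in the imaginary mode, H4-C4 makes up 50% of the stretching of the three forming and breaking bonds in the imaginary mode and C5-Se3 makes up 0% of the stretching of the three forming and breaking bonds in the imaginary mode. The migrating hydrogen starts on carbon, with H4-C4 at 1.11 Å at the reactant end of the path, and the saddle point has H4-C4 at 1.36 Å at the transition state. On the oxygen side, the path ends with H4-O9 at 0.97 Å at the product end of the path, and the saddle point has H4-O9 at 1.26 Å at the transition state. The forecast of 1.30 Å for H4-O9 came out 0.04 Å too long, which counts as a hit. The carbon-selenium bond starts with C5-Se3 at 2.06 Å at the reactant end of the path, and the optimised saddle point has C5-Se3 at 2.35 Å at the transition state. The forecast of 2.45 Å for C5-Se3 came out 0.10 Å too long, which counts as a hit. The same structure has an angle H4-C4-C5-Se3 of -15° at the transition state.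

How high is the climb to this structure? By convention here, unless something else is named, barriers are counted from the minimum at the reactant end of the path and given in free energy (harmonic, 1 atm), in the gas phase, at ωB97M-V/def2-TZVP//B3LYP-D3(BJ)/def2-SVP. The barrier in free energy (harmonic, 1 atm) above the minimum at the reactant end of the path in the gas phase, always with the saddle point and the minima on both sides as optimised at B3LYP-D3(BJ)/def2-SVP, comes to 9.0 kcal/mol at B3LYP-D3(BJ)/def2-SVP, 10.8 kcal/mol at B3LYP/6-31G(d), 12.6 kcal/mol at ωB97X-D/def2-SVP, 15.3 kcal/mol at ωB97X-D/def2-TZVP and 15.0 kcal/mol at ωB97M-V/def2-TZVP. The blind forecast of 20.0 kcal/mol for the barrier in free energy (harmonic, 1 atm) above the minimum at the reactant end of the path at ωB97M-V/def2-TZVP//B3LYP-D3(BJ)/def2-SVP in the gas phase came out 5.0 kcal/mol too high. The step as a whole comes with a reaction energy that comes to -12.3 kcal/mol between the minima at the two ends of the path, in free energy (harmonic, 1 atm) at ωB97M-V/def2-TZVP//B3LYP-D3(BJ)/def2-SVP in the gas phase. Two continuum media give a further look at the climb. At B3LYP-D3(BJ)/def2-SVP, in electronic energy, the SMD (solvation model based on density) continuum model of acetonitrile in place of the gas phase moves the barrier, counted from the reactant at its lowest located minimum, by 0.1 kcal/mol: the two values count as about the same. At B3LYP-D3(BJ)/def2-SVP, in electronic energy, the SMD (solvation model based on density) continuum model of toluene in place of the gas phase moves the barrier, counted from the reactant at its lowest located minimum, by 0.0 kcal/mol: the two values count as about the same.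

The electrons remain to be followed along the path, and for them the charges are IAO charges and the bond orders are of Wiberg's kind, in the IAO basis, at B3LYP-D3(BJ)/def2-SVP. Selenium starts with 1.04 e on Se3 at the reactant end of the path and reaches 0.78 e on Se3 at the transition state. The oxygen goes from -0.87 e on O9 at the reactant end of the path to -0.72 e on O9 at the transition state. The two bonds to the migrating hydrogen appear at the saddle point as H4-O9 with a bond order of 0.43 and H4-C4 with a bond order of 0.45. Beside them stand C5-Se3 with a bond order of 0.54 and C4-C5 with a bond order of 1.18. The bond order of H4-C4 at the transition state, 0.45, is smaller than that of C5-Se3, 0.54. Measured against the two ends of the path, H4-O9 has made 48% of its change in bond order at the transition state and H4-C4 has made 49% of its change in bond order. For the carbon-selenium bond, C5-Se3 has made 30% of its change in bond order. Along the path H4-C4 and H4-O9 change together. At the transition state, H4-O9 is further along than C5-Se3. On average the three forming and breaking bonds stand at 43% of their change in bond order at the transition state, and the structure has a synchronicity of 0.86 at the transition state. The blind forecast that the transition state would be central holds: the transition state is central.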